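In the diene `FC(F)(F)/[CH:8]=[CH:9]/[CH:1]=[CH2:6]` the trifluoromethyl group sits on C8, at one end of the four-carbon chain, and the other end, C6, is a bare methylene end. In the alkene `CO/[CH:7]=[CH:2]/C=O` the methoxy group stands on C7 and the formyl group on C2. The two partners combine as `FC(F)(F)/[CH:8]=[CH:9]/[CH:1]=[CH2:6].CO/[CH:7]=[CH:2]/C=O>>CO[C@@H:7]1[C@@H:8](C(F)(F)F)[CH:9]=[CH:1][CH2:6][C@H:2]1C=O`. As drawn, from left to right, this step is a Diels-Alder reaction. C6-C2 and C8-C7 form and close a ring of six atoms. C1-C9 rises to a double bond, while C6-C1, C9-C8 and C2-C7 each drop to a single bond. The transition state is endo, with the formyl group as reference, and s-cis.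

From the structures one would expect the trifluoromethyl group to make the diene a poorer donor than a plain diene. The forecaster reasoned that the methoxy group and the formyl group polarized the alkene and left it a sluggish partner for such a diene. Neither frontier pairing should be strongly favorable. The forecaster expected the adjacent substituents on C8 and C7 to raise the barrier further. It expected a barrier noticeably above that of a simple diene with a simple acceptor alkene. The forecaster reasoned that turning two carbon-carbon pi bonds into two sigma bonds within a new ring should be strongly downhill. Lost conjugation and the adjacent substituents in the product should trim that gain somewhat.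

Energies are given in electronic energy at ωB97M-V/def2-TZVP//B3LYP-D3(BJ)/def2-SVP in the gas phase and a barrier is counted from the separated molecules, unless something else is named. The calculation gives a barrier of 26.0 kcal/mol above the separated molecules, in electronic energy at ωB97M-V/def2-TZVP//B3LYP-D3(BJ)/def2-SVP in the gas phase. The blind forecast of 26.0 kcal/mol for the barrier in electronic energy above the separated molecules at ωB97M-V/def2-TZVP//B3LYP-D3(BJ)/def2-SVP in the gas phase is exactly the calculated value and counts as a hit.

A second starting point is the complex of the two partners, with a barrier of 27.6 kcal/mol above the complex of the two partners, in electronic energy at ωB97M-V/def2-TZVP//B3LYP-D3(BJ)/def2-SVP in the gas phase. Counted from the complex of the two partners the barrier in electronic energy at B3LYP-D3(BJ)/def2-SVP in the gas phase is 4.4 kcal/mol higher than counted from the separated molecules. Keep basis-set superposition in mind: with a double-zeta basis, partners that sit close use each other's basis functions, so the complex and the saddle point both come out a few kcal/mol too low relative to the separated molecules.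

The same structures can also be taken through other levels. Level after level on the same structures (the saddle point and the minima on both sides, from B3LYP-D3(BJ)/def2-SVP), the barrier in electronic energy above the separated molecules in the gas phase reads 18.5 kcal/mol at B3LYP-D3(BJ)/def2-SVP, 22.0 kcal/mol at PBE0-D3(BJ)/def2-TZVP, 26.4 kcal/mol at ωB97X-D/6-311+G(d,p), 28.3 kcal/mol at ωB97X-D/def2-TZVP and 26.0 kcal/mol at ωB97M-V/def2-TZVP. Going from B3LYP-D3(BJ)/def2-SVP to PBE0-D3(BJ)/def2-TZVP//B3LYP-D3(BJ)/def2-SVP, in electronic energy in the gas phase, raises the barrier, counted from the separated molecules, by 3.5 kcal/mol. Likewise, going from B3LYP-D3(BJ)/def2-SVP to ωB97X-D/6-311+G(d,p)//B3LYP-D3(BJ)/def2-SVP, in electronic energy in the gas phase, raises the barrier, counted from the separated molecules, by 7.9 kcal/mol. In the same way, going from B3LYP-D3(BJ)/def2-SVP to ωB97X-D/def2-TZVP//B3LYP-D3(BJ)/def2-SVP, in electronic energy in the gas phase, raises the barrier, counted from the separated molecules, by 9.8 kcal/mol.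

Solvent comes last. The barrier, counted from the separated molecules, moves by 0.5 kcal/mol on the way from the gas phase into a conductor-like polarizable continuum model of acetonitrile, at B3LYP-D3(BJ)/def2-SVP, in electronic energy: the two values count as about the same. With the second model of that solvent, the barrier, counted from the separated molecules, moves by 0.0 kcal/mol on the way from the gas phase into the SMD (solvation model based on density) continuum model of acetonitrile, at B3LYP-D3(BJ)/def2-SVP, in electronic energy: the two values count as about the same. For toluene, the barrier, counted from the separated molecules, moves by 0.4 kcal/mol on the way from the gas phase into a conductor-like polarizable continuum model of toluene, at B3LYP-D3(BJ)/def2-SVP, in electronic energy: the two values count as about the same. The other model of toluene is next, and the barrier, counted from the separated molecules, moves by 0.9 kcal/mol on the way from the gas phase into the SMD (solvation model based on density) continuum model of toluene, at B3LYP-D3(BJ)/def2-SVP, in electronic energy: the two values count as about the same.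

The path ends with a reaction energy of -29.3 kcal/mol between the minima at the two ends of the path, in electronic energy at ωB97M-V/def2-TZVP//B3LYP-D3(BJ)/def2-SVP in the gas phase. The geometry's own level has a reaction energy of -24.6 kcal/mol between the minima at the two ends of the path, in electronic energy at B3LYP-D3(BJ)/def2-SVP in the gas phase. The step has a reaction energy of -37.4 kcal/mol between the separate, relaxed molecules of the two sides, in electronic energy at ωB97M-V/def2-TZVP//B3LYP-D3(BJ)/def2-SVP in the gas phase. The blind forecast of -39.0 kcal/mol for the reaction energy in electronic energy between the separate, relaxed molecules of the two sides at ωB97M-V/def2-TZVP//B3LYP-D3(BJ)/def2-SVP in the gas phase lies 1.6 kcal/mol under the calculated value and counts as a hit.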